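`Clc1cccc([C:3]#[N+:5][O-:4])c1.C[C:7](C)=[CH2:2]`

Two bonds have to be made here: C3-C2 forms and O4-C7 forms. Nothing is cut outright. The partners are the nitrile oxide `Clc1cccc([C:3]#[N+:5][O-:4])c1` and the alkene `C[C:7](C)=[CH2:2]`, and the product is `C[C:7]1(C)[O:4][N:5]=[C:3](c2cccc(Cl)c2)[CH2:2]1`.

Reading the drawings is simple enough. In the nitrile oxide, C3 carries the chlorophenyl ring and is triply bonded to N5, which bears the positive charge; O4 sits on N5 with the negative charge. In the alkene, C2 is the methylene end and C7 carries the two methyl groups. In the product the formal charges are gone. C3-N5 drops to a double bond and C2-C7 drops to a single bond. The new heterocycle as drawn has five members, with the two methyl groups on the carbon next to oxygen and the aryl group on the carbon of the carbon-nitrogen double bond. At the transition state the reacting atoms form a ring of five atoms.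

That leaves the things a drawing cannot tell. How high is the climb? Where on the way from partners to product does the top lie? How long are the two new bonds at the top, and how long are they on the far side of it?

Some conventions come ahead of any number: what follows is electronic energy at B3LYP-D3(BJ)/def2-SVP in the gas phase wherever nothing else is named, with each barrier counted from the complex of the two partners, and the bond orders are of Wiberg's kind, in the IAO basis.

Walking the path from the reactant end, the place to stop is the top itself, with an eye on the carbon-carbon contact and the oxygen-carbon contact. In the calculation, at 28% of the stretch of the path in which the bonds change the electronic energy at B3LYP-D3(BJ)/def2-SVP in the gas phase is 15.0 kcal/mol above the complex of the two partners, with C3-C2 at 2.24 Å (bond order 0.28), O4-C7 at 2.44 Å (0.17). On the position of that summit, the transition state lies at 28% of the stretch of the path in which the bonds change, and judged by how far the bond changes have come, the transition state is early.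

How high is this, put as a barrier? The geometry level itself gives a barrier in electronic energy above the complex of the two partners at B3LYP-D3(BJ)/def2-SVP in the gas phase that comes to 15.0 kcal/mol. A second energy evaluation on the same geometries yields a barrier in electronic energy above the complex of the two partners at ωB97M-V/def2-TZVP//B3LYP-D3(BJ)/def2-SVP in the gas phase that comes to 17.5 kcal/mol.

Does anything interrupt the ring closure beyond the top, a resting place where one bond is made and the other still open? The computed path speaks to this: along the path the bonds change in one stage.

The thing to look at next is the product side of the hill, again at the two contacts that close the ring and at the energy that goes with them. Further on, at 76% of the stretch of the path in which the bonds change the electronic energy at B3LYP-D3(BJ)/def2-SVP in the gas phase is 14.1 kcal/mol below the complex of the two partners, with C3-C2 at 1.64 Å (bond order 0.91), O4-C7 at 1.96 Å (0.61).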